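The drawing comes first: `CCC(=O)C(C)(C)[C:8]#[CH:3].C[S:9][OH:7]>>CCC(=O)C(C)(C)[C:8](=[CH2:3])[S@:9](C)=[O:7]`. C3 is the terminal carbon of the alkyne and bears one hydrogen. Its neighbour C8 is attached to a quaternary carbon that carries two methyl groups and the carbonyl carbon of a ketone, whose other side is an ethyl group. In the partner, S9 bears a methyl group and O7, and O7 bears H7. Comparing the two sides of the arrow, C3-H7 forms, C8-S9 forms and O7-H7 breaks.

The step drawn here, read from left to right, is a syn addition of a sulfenic acid to an alkyne over five centres, giving the vinyl sulfoxide.

A sceptic has two things to settle here. How high is the saddle point of this step? And which number deserves the name barrier, when one saddle point can be quoted in several kinds of energy? Nothing can be said until a convention is fixed. Unless something else is named, an energy here is an electronic energy at ωB97M-V/def2-TZVP on geometries from B3LYP-D3(BJ)/def2-SVP in the gas phase, and a barrier is counted from the separated molecules.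

On that footing, the step has a barrier of 11.6 kcal/mol at ωB97M-V/def2-TZVP//B3LYP-D3(BJ)/def2-SVP in the gas phase, in electronic energy, above the separated molecules. What has to be known once zero-point energy is counted? The saddle point then carries a barrier of 10.3 kcal/mol at ωB97M-V/def2-TZVP//B3LYP-D3(BJ)/def2-SVP in the gas phase, in electronic energy with zero-point energy, above the separated molecules. Enthalpy is the next kind to ask about. Here the saddle point carries a barrier of 9.5 kcal/mol at ωB97M-V/def2-TZVP//B3LYP-D3(BJ)/def2-SVP in the gas phase, in enthalpy, above the separated molecules.

The free energy of activation is the difference in Gibbs free energy between the saddle point and the separated reactants, at a given temperature and standard state. What does that quantity come to? The harmonic treatment gives a barrier of 23.8 kcal/mol at ωB97M-V/def2-TZVP//B3LYP-D3(BJ)/def2-SVP in the gas phase, in free energy (harmonic, 1 atm), above the separated molecules. How large is the step away from the bare electronic number? Going from electronic energy to free energy (harmonic, 1 atm) at B3LYP-D3(BJ)/def2-SVP in the gas phase raises the barrier, counted from the separated molecules, by 12.2 kcal/mol.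

What about the low modes? Treated after Grimme, they bring a barrier of 24.0 kcal/mol at ωB97M-V/def2-TZVP//B3LYP-D3(BJ)/def2-SVP in the gas phase, in free energy (low modes after Grimme, 1 atm), above the separated molecules. And the standard state? Change it, and the harmonic treatment gives a barrier of 21.9 kcal/mol at ωB97M-V/def2-TZVP//B3LYP-D3(BJ)/def2-SVP in the gas phase, in free energy (harmonic, 1 M), above the separated molecules. The Grimme treatment of the low modes, in that same standard state, brings a barrier of 22.1 kcal/mol at ωB97M-V/def2-TZVP//B3LYP-D3(BJ)/def2-SVP in the gas phase, in free energy (low modes after Grimme, 1 M), above the separated molecules.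

Where does the step lead? It leads to `[CH2:3]=[C:8]([S@:9](C)=[O:7])C(C)(C)C(=O)CC`, with S9 on C8 and the former H7 on C3. The step shows a -14.2 kcal/mol reaction energy at B3LYP-D3(BJ)/def2-SVP in the gas phase, in electronic energy, between the minima at the two ends of the path. It also shows a -21.8 kcal/mol reaction energy at ωB97M-V/def2-TZVP//B3LYP-D3(BJ)/def2-SVP in the gas phase, in electronic energy, between the minima at the two ends of the path.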